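Which bonds have to be made and broken in `CC(=O)[C:3]#[N+:9][O-:1].C[C:6]#[C:8]C1CCC1>>CC(=O)[c:3]1[n:9][o:1][c:8](C2CCC2)[c:6]1C`, and what does the calculation give for this step at two levels?

The step drawn here, read from left to right, is a 1,3-dipolar cycloaddition of a nitrile oxide to an alkyne.

Two bonds have to be made: C3-C6 and O1-C8. No bond is broken outright; C3-N9 and C6-C8, each a triple bond on the left, are double bonds on the right. The left side holds two molecules. One is a nitrile oxide: C3 is triple-bonded to N9, which carries a formal positive charge, and N9 is bonded to O1, which carries a formal negative charge. An acetyl group, a carbonyl carbon with a methyl group on it, sits on C3. The other is an alkyne with a methyl group on C6 and a cyclobutyl group, a four-membered carbon ring, on C8; neither alkyne carbon carries a hydrogen. The right side holds one neutral molecule, an isoxazole, whose five-membered ring consists of C3, N9, O1, C8 and C6. The formal charges on N9 and O1 are gone. O1 is bonded to the carbon bearing the cyclobutyl group, and C3 to the carbon bearing the methyl group.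

Both levels are run on one set of geometries, from B3LYP-D3(BJ)/def2-SVP; the energies are electronic, in the gas phase; by reaction energy is meant the difference between the separate, relaxed molecules of the two sides. This step's reaction energy reads -83.5 kcal/mol at M06-2X/def2-TZVP and -88.2 kcal/mol at ωB97M-V/def2-TZVP: the reaction energy shifts by -4.7 kcal/mol. Over 231 counted steps of this class, shifts run from -5.4 kcal/mol to -3.9 kcal/mol in eight cases of ten, with a median of -4.8 kcal/mol; this step is among those counted and lies inside that span. For a further step in this class, the estimate of the reaction energy at ωB97M-V/def2-TZVP is the value at M06-2X/def2-TZVP less 4.8 kcal/mol, usually to within 0.9 kcal/mol (how far the span above reaches from its median); such a margin covers the move from one level to the other and says nothing of the error left at the second. Applied to this step, the rule turns -83.5 kcal/mol into -88.3 kcal/mol (less 4.8 kcal/mol), against -88.2 kcal/mol at ωB97M-V/def2-TZVP, 0.1 kcal/mol away, inside the margin.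

How often such an estimate holds was counted on some computed cases of the class; for further cases it may hold less often.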